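Bonds to make in `CC(=O)[N-:6]/[N+:7](C)=[N:1]/C(F)F.FC(F)(F)[C:4]#[CH:2]>>CC(=O)[N:6]1[N:7](C)[N:1](C(F)F)[C:4](C(F)(F)F)=[CH:2]1`: N1-C4 and N6-C2. The step drawn here, read from left to right, is a 1,3-dipolar cycloaddition of an azimine to an alkyne. Bonds to break: none outright. What goes instead is multiple-bond character: N1-N7 drops to a single bond, and C4-C2, drawn triple on the left, is drawn double on the right.

Now the left side, one molecule at a time. The azimine is an open chain of three nitrogens, running N6, N7, N1. N6 is the end with the formal negative charge, and an acetyl group is attached to it through the carbonyl carbon. N7, the middle nitrogen, has the formal positive charge and a methyl group. N1, the other end of the chain, is joined to N7 by the drawn double bond and has a difluoromethyl group. The second molecule is a terminal alkyne: C4 has a trifluoromethyl group, and C2 has the one hydrogen.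

Now the right side, which is a single molecule. Its five-membered ring is made of the three nitrogens of the chain and the two alkyne carbons. N1-C4 joins the nitrogen with the difluoromethyl group to the carbon with the trifluoromethyl group. N6-C2 joins the acetyl-bearing nitrogen to the carbon with the hydrogen. The formal charges on N6 and N7 are gone on this side, and all three ring nitrogens are drawn neutral.

A reaction energy is the difference between the separate, relaxed molecules of the two sides; one set of geometries, optimised at B3LYP-D3(BJ)/def2-SVP, serves both levels; all energies are electronic energies in the gas phase. This step's reaction energy is -76.4 kcal/mol at B3LYP-D3(BJ)/def2-SVP and -65.5 kcal/mol at B3LYP-D3(BJ)/def2-TZVP, a shift of +10.9 kcal/mol. Among the 413 steps counted for this class, the median shift is +9.5 kcal/mol and eight of ten fall between +7.8 kcal/mol and +11.4 kcal/mol; among those counted, this step lies inside that span. Given a further step of the class, add 9.5 kcal/mol to its reaction energy at B3LYP-D3(BJ)/def2-SVP to estimate the one at B3LYP-D3(BJ)/def2-TZVP, give or take 1.9 kcal/mol (how far the span above reaches from its median); the margin tells how well the one level can stand in for the other in this class, not how accurate either is. For this step the rule yields -76.4 kcal/mol plus 9.5 kcal/mol, that is -66.9 kcal/mol, where B3LYP-D3(BJ)/def2-TZVP gives -65.5 kcal/mol; 1.4 kcal/mol apart, inside the margin.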